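Read the bonds off the drawing, `Fc1ccc([C:6](=[O:2])[CH2:4][B:3]2OCCCO2)cc1>>Fc1ccc([C:6]([O:2][B:3]2OCCCO2)=[CH2:4])cc1`: B3-O2 has to form and B3-C4 has to break. As drawn, from left to right, this step is a 1,3-shift of boron from carbon to oxygen in an alpha-boryl ketone. The reactant `[O:2]=[C:6]([CH2:4][B:3]1OCCCO1)c1ccc(F)cc1` is a ketone with a boron-bearing methylene group on one side of the carbonyl and a para-fluorophenyl ring on the other. C6 is the carbonyl carbon: it carries O2 through a double bond, and its other two neighbours are C4 and the aromatic ring. The aromatic carbon bonded to C6 stands opposite the carbon that bears the fluorine. C4 is a methylene carbon with two hydrogens, joined to C6 on one side and to B3 on the other. The boronic ester is a six-membered ring of one boron, two oxygens and three methylene carbons. B3 is that boron, and in the reactant it has three neighbours: C4 and the two ring oxygens. O2 has C6 as its one neighbour, and C4 and C6 lie between O2 and B3. In the product `[CH2:4]=[C:6]([O:2][B:3]1OCCCO1)c1ccc(F)cc1`, the new B3-O2 bond makes O2 the bridge between C6 and B3. C6-O2 drops to a single bond and C4-C6 rises to a double bond, which leaves C4 as a methylene end. B3 now bears three oxygens. Counted from the reactant at its lowest located minimum: electronic energies, gas phase, geometries from B3LYP-D3(BJ)/def2-SVP throughout. This step's barrier reads 26.8 kcal/mol at B3LYP-D3(BJ)/def2-SVP and 28.2 kcal/mol at B3LYP-D3(BJ)/def2-TZVP, a move by +1.4 kcal/mol. Among the 88 steps of its class computed alike the median move is +1.4 kcal/mol; between +0.6 kcal/mol and +1.8 kcal/mol lie eight of ten: this step lies inside that span. What to allow for on a next step of this class computed alike: 0.8 kcal/mol around the barrier at B3LYP-D3(BJ)/def2-SVP with the class's median added, as in eight of ten or more of these steps. With no median added, this step's two barriers, 26.8 kcal/mol and 28.2 kcal/mol, are 1.4 kcal/mol apart; once the median is added the distance is 0.0 kcal/mol (the sum: 28.2 kcal/mol): within the allowance. This step is itself among the 88 steps counted.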